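`C[C@H:3](C[NH:6][CH:8]=[O:5])[OH:1]`

A hydroxyl group, a hydrogen and a methyl group sit on the reacting carbon C3, and a nitrogen, a hydrogen and a double-bonded oxygen sit on the reacting carbon C8 of the same molecule: `C[C@H:3](C[NH:6][CH:8]=[O:5])[OH:1]>>C[C:3](C[NH:6][CH2:8][OH:5])=[O:1]`. The class of this step gathers steps that start from one molecule, drawn from two public data sets and recomputed at one level, in each of which, as here, a carbon-hydrogen bond forms, a hydrogen-oxygen bond forms, a carbon-hydrogen bond breaks, a hydrogen-oxygen bond breaks, a carbon-oxygen single bond becomes a double bond and a carbon-oxygen double bond becomes a single bond. Membership goes by the changing bonds and by which of them share an atom, not by what else the molecule bears; the largest member has 10 non-hydrogen atoms.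

The reactant is a formamide whose nitrogen N6 carries a hydroxypropyl chain. C3 is a secondary alcohol carbon and the stereocentre of the reactant: it bears the methyl group, H3, the hydroxyl oxygen O1 with its hydrogen H1, and a methylene group that links it to N6. N6 bears one hydrogen of its own and is joined to C8, the formyl carbon, which holds one unnamed hydrogen and the carbonyl oxygen O5. Two atoms, the methylene carbon and N6, lie between C3 and C8. Neither drawn structure holds a ring, and neither carries a formal charge. Both named hydrogens change their bonds in the same step: C3-H3 breaks and C8-H3 forms, while O1-H1 breaks and O5-H1 forms. C3-O1 rises to a double bond, and C8-O5 drops to a single bond. At the saddle point, six of the seven named atoms form a ring, and the other labelled atom lies outside it. The product is a ketone at C3, which now bears the methyl group, the methylene group and the double-bonded O1; C8 is now a hemiaminal carbon bearing two hydrogens, N6 and the hydroxyl oxygen O5.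

One level throughout, B3LYP-D3(BJ)/def2-SVP, geometries and harmonic frequencies included; 298.15 K, an ideal gas at 1 atm; in this class one molecule passes through the saddle point; each barrier is taken from the minimum at the reactant end of the path. A free energy of activation holds more than the electronic barrier: the changes in zero-point energy and thermal enthalpy, and the entropy change times minus the temperature. In electronic energy the barrier is 58.6 kcal/mol, in free energy 54.8 kcal/mol: this step's correction comes to -3.8 kcal/mol. Four in five of 76 counted steps of the class show a correction from -4.3 kcal/mol to -2.5 kcal/mol, median -3.2 kcal/mol; this step's correction lies inside that range. For a further step of the class: its electronic barrier less 3.2 kcal/mol, margin 1.1 kcal/mol: enough in at least four of five counted steps. The rule's answer for this step is 55.4 kcal/mol, the calculated barrier 54.8 kcal/mol; they part by 0.6 kcal/mol: inside the margin.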